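At one reacting end of the alkyne `CC(C)(C1CC1)[C:8]#[CH:6]` stands C6, a terminal carbon bearing one hydrogen; at the other stands C8, joined to a carbon that carries two methyl groups and a cyclopropyl group. The partner `C[S:7][OH:1]` is a sulfenic acid: S7 bears a methyl group and O1, and O1 bears H1. The right-hand side is a single molecule, `CC(C)(C1CC1)[C:8](=[CH2:6])[S@:7](C)=[O:1]`. The step drawn here, read from left to right, is a syn addition of a sulfenic acid to an alkyne over five centres, giving the vinyl sulfoxide.

Which atom of the acid bonds to which alkyne carbon? Sulfur bonds to the internal carbon, and C8-S7 is a new bond. H1 passes from O1 to the terminal carbon: O1-H1 is lost and C6-H1 forms.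

What do the two carbons carry on the product side? C6 is a methylene end, bearing its original hydrogen and the former H1. C8 bears S7 and has no hydrogen. C6-C8, drawn triple in the alkyne, is drawn double in the product.

And the sulfur? In the product S7 has three partners: the methyl carbon, O1 and C8. The sulfur-oxygen link, drawn single in the acid, is drawn double in the product, and O1 bears no hydrogen there. S7 is drawn as a stereocentre with one defined configuration.

Reaction energies are differences between the separate, relaxed molecules of the two sides; electronic energies in the gas phase are used throughout; both levels are run on one set of geometries, from B3LYP-D3(BJ)/def2-SVP. This step's reaction energy reads -24.2 kcal/mol at M06-2X/def2-TZVP and -27.1 kcal/mol at ωB97M-V/def2-TZVP, a shift of -2.9 kcal/mol. Among the 289 steps counted for this class, the shift has its median at -2.9 kcal/mol; -3.4 kcal/mol to -2.6 kcal/mol holds eight of ten; this step, one of those counted, lies inside that span. With a further step of this class in hand, the class's rule gives its reaction energy at ωB97M-V/def2-TZVP as the one at M06-2X/def2-TZVP less 2.9 kcal/mol, usually to within 0.5 kcal/mol, that span's farthest reach from its median; the margin is on the shift between the two levels alone, not on how accurate either level is. On this step -24.2 kcal/mol less 2.9 kcal/mol gives -27.1 kcal/mol, which is the value computed at ωB97M-V/def2-TZVP to the tenth.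

How often such an estimate holds was counted on some computed cases of the class; for further cases it may hold less often.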